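`C(C[CH2:1][N:5]([C:6](=[O:3])[CH:4]1CC1)[c:2]1sc2cc(ccc2[n:7]1)Cl)C`

We begin with the neighbours of the amide nitrogen N5: a butyl chain through C1, a chlorobenzothiazole through C2, which sits between the ring sulfur and N7, and the carbonyl carbon C6, which carries a cyclopropane ring at C4. On the board that is case A, `C(C[CH2:1][N:5]([C:6](=[O:3])[CH:4]1CC1)[c:2]1sc2cc(ccc2[n:7]1)Cl)C`. Beside it we put case B, `c1c[c:8]([N:10]([CH2:12]c2ccccc2OCc2ccccc2)[C:11](=[O:9])C)cc2nc([nH]c12)CN`, where N10 holds the benzyl carbon C12, whose aryl ring bears a benzyloxy group, the benzimidazole carbon C8 in the benzene part of that ring system, and the acetyl carbon C11. Each shows a turn about the carbon-nitrogen bond of an N-aryl amide. What is alike? Each nitrogen holds a carbonyl carbon, an aromatic ring carbon and a methylene carbon, and turning the bond from nitrogen to carbonyl swings the oxygen past the other groups on that nitrogen. What differs? C2 has the ring sulfur and N7 as ring neighbours, whereas C8 has ring carbons on both flanks, and the carbonyl carries a cyclopropane ring in case A and a methyl group in case B. A neural network potential named OrbMol v2 provided both energies and geometries. We take the cyclopropyl amide first and track who faces the oxygen. C2 and C1 of case A trade places: C2 is on the side of O3 in the form it leaves, C1 in the form it reaches. Numbers mean gas-phase electronic energy, measured from the first minimum. Turning the axis, we climb to a saddle point 14.7 kcal/mol above the start for case A. One starting conformer of each molecule was followed. We now read the geometry along the path, starting with the torsions. The torsion O3-C6-N5-C1 of case A moves from about -175° through 86° in the transition structure to about 10°. The torsion O3-C6-N5-C2 of case A reads -73° in the transition structure, against about 5° in the form it leaves and about -155° in the form it reaches. C6-N5 of case A reads 1.45 Å at the saddle point, against 1.38 Å in the form it leaves and 1.40 Å in the form it reaches. The total of the bond angles around N5 of case A reads about 355° at the saddle, against 360° in the form it leaves and 359° in the form it reaches. At the saddle point C6-C4 of case A comes to 1.48 Å; it is 1.49 Å in the form it leaves and 1.48 Å in the form it reaches. Now we look at the benzothiazole. The departure from flat about N5-C2 of case A reads about 5° at the saddle point, against about 0° in the form it leaves and about 35° in the form it reaches. A turn about N5-C2 of case A comes with the motion. The end of case A lies 3.6 kcal/mol above the start, and we write down 11.1 kcal/mol for the reverse step of case A. OrbMol v2 was built to copy ωB97M-V with def2-TZVPD. We move to the acetyl amide and ask the same things of its atoms. In the form it leaves C12 of case B stands on the side of O9, and in the form it reaches C8 does. C11-N10 of case B is 1.37 Å in the form it leaves, 1.44 Å in the transition structure and 1.37 Å in the form it reaches. The neighbours join in. The group joined through N10-C12 of case B turns as well. N10-C8 of case B turns as well on the way. On the board we mark a saddle point 20.4 kcal/mol above the start for case B. The end of case B lies 5.5 kcal/mol above the start. Each molecule has a single computed transition state here, and more may exist. Which axis asks for the taller climb? Case A passes over a barrier 5.7 kcal/mol lower than that of case B. We keep both drawings in view, with the cyclopropane ring against the methyl group and the benzothiazole against the benzimidazole. These are different molecules, so a gap in barrier need not come from the axis alone.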